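`c1ccc(/[CH:2]=[CH:8]\[CH2:4][O:3][C:6]#[N:9])cc1`

The reactant carries a phenyl group on C2, one end of the double bond C8-C2. C8 holds one hydrogen and the methylene carbon C4, and the phenyl group and C4 stand cis across that double bond as drawn. C4 is bonded to O3, and O3 is bonded to C6, the carbon of a cyano group whose nitrogen is N9. The oxygen of this cyanate group therefore sits on a carbon next to the double bond, which makes the compound an allylic cyanate. The reaction as drawn is `c1ccc(/[CH:2]=[CH:8]\[CH2:4][O:3][C:6]#[N:9])cc1>>c1ccc([C@H:2]([N:9]=[C:6]=[O:3])[CH:8]=[CH2:4])cc1`. Reading the two sides atom by atom gives the changes that have to take place. Reactant and product are isomers. In the product, C2 bears the phenyl group, one hydrogen, N9 and a vinyl group built from C8 and C4. These are four different substituents, and the product is drawn as a single enantiomer. The six atoms from C2 to N9 form an unbranched chain in the reactant, and the two ends of this chain, C2 and N9, are the atoms that become bonded. One new bond forms, N9-C2, and one bond breaks, O3-C4. The carbon-carbon double bond links C2 and C8 in the reactant and C8 and C4 in the product. The product ends in an isocyanate group, in which C6 is doubly bonded to both N9 and O3. Nitrogen now stands where oxygen stood as the link to the three-carbon unit, at the opposite end of that unit from C4. At the saddle point the reacting atoms form a ring of six atoms, C2, C8, C4, O3, C6 and N9, with N9 and C2 as one neighbouring pair and O3 and C4 as another. No structure was relaxed in a solvent: each number there rests on single points at the gas-phase geometries and is set against the gas phase; energies are electronic, at B3LYP-D3(BJ)/def2-SVP, the barrier counted from the minimum at the reactant end of the path; 0.5 kcal/mol or less counts as about the same. For this rearrangement the calculation gives a barrier of 13.6 kcal/mol in the gas phase. Acetonitrile lowers the barrier by 0.8 kcal/mol in the conductor-like model and lowers it by 1.1 kcal/mol in SMD. Toluene lowers the barrier by 0.4 kcal/mol in the conductor-like model and lowers it by 0.6 kcal/mol in SMD: the first counts as about the same as in the gas phase. In the conductor-like model the barrier comes out about the same in acetonitrile and in toluene: 0.4 kcal/mol apart. The charges are IAO charges. The labelled atoms are the six of the chain, C2, C8, C4, O3, C6 and N9: N9-C2 forms, O3-C4 breaks, C6-O3 and C4-C8 rise to double bonds, N9-C6 drops to a double bond and C8-C2 drops to a single bond. The labelled atoms bear 0.24 e more charge, whatever its sign, at the transition state than at the reactant end of the path. Of every 100 steps computed alike whose labelled atoms bear over 0.10 e more charge, signs aside, at the transition state, acetonitrile in the conductor-like model lowers the barrier in 64, leaves it about the same in 20 and raises it in 16: this step is one of the 64 with the lower barrier; in SMD acetonitrile lowers this step's barrier.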